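`N#C/[CH:7]=[CH:5]/Cl.C[C:3](=[O:1])[O:6][OH:8]`

Start with the drawing. The alkene `N#C/[CH:7]=[CH:5]/Cl` has a cyano group on C7 and a chlorine on C5, and those two carbons are the ones that take up O8 to give the ring of `N#C[C@H:7]1[O:8][C@@H:5]1Cl`. The peracid `C[C:3](=[O:1])[O:6][OH:8]` has a methyl group on C3; the second peracid, `[O:1]=[C:3]([O:6][OH:8])C(F)(F)F`, has a trifluoromethyl group on that same carbon. Everything else is identical in the two reactions. C7-O8 and C5-O8 form, O8-O6 breaks, O8-H8 breaks and H8-O1 forms. C3 makes and breaks no bond of its own, but C3-O1 drops to a single bond and O6-C3 rises to a double bond; in the alkene, C5-C7 drops to a single bond. C3 is bonded to O1 and O6, and O6 is bonded to O8.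

The forecaster reasoned that the alkene would act as the nucleophile and O8 as the electrophile. It expected the trifluoromethyl group to pull electron density away from the peroxide oxygens, and it reasoned that O8 would then be a stronger electrophile. It thought the departing carboxylate fragment would be better stabilised as O8-O6 stretched. The forecaster judged that the pull should be inductive and act through a single carbon. It expected the trifluoromethyl member to have the lower barrier, and it guessed how wide the gap should be.

Now the energies. What follows is electronic energy at ωB97M-V/def2-TZVP on geometries from B3LYP-D3(BJ)/def2-SVP in the gas phase wherever nothing else is named, with each barrier counted from the separated molecules. The blind forecast that the trifluoromethyl member would have the lower barrier holds: the barrier in electronic energy above the separated molecules at ωB97M-V/def2-TZVP//B3LYP-D3(BJ)/def2-SVP in the gas phase for the trifluoromethyl member, 29.1 kcal/mol, is lower than that for the methyl member, 34.2 kcal/mol. On the size of the difference, the blind forecast of 4.0 kcal/mol for the gap by which the trifluoromethyl member would lie below the other, both barriers taken in electronic energy above the separated molecules at ωB97M-V/def2-TZVP//B3LYP-D3(BJ)/def2-SVP in the gas phase, came out 1.1 kcal/mol too small, which counts as a hit. From one member to the other, the barrier in electronic energy above the separated molecules at ωB97M-V/def2-TZVP//B3LYP-D3(BJ)/def2-SVP in the gas phase of the methyl member lies 5.1 kcal/mol above that of the trifluoromethyl member.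

Next, the transition states, one bond at a time. Charges are IAO charges and bond orders are Wiberg bond orders in the IAO basis, at B3LYP-D3(BJ)/def2-SVP. On position along the path, the transition state is early in both members. The bond to ask about next is O8-O6, the one that ends at O6. O8-O6 at the transition state of the methyl member, 1.82 Å, is shorter than that bond at the transition state of the trifluoromethyl member, 1.87 Å. O1 is the other oxygen on C3, and it receives H8. H8-O1 at the transition state of the trifluoromethyl member, 1.61 Å, is longer than that bond at the transition state of the methyl member, 1.56 Å. The two members are about the same in the O8-H8 distance, the charge on O8, the charge on H8 and the charge on O6, all at the transition state.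

Now the alkene end, where O8 meets C7 and C5. C7-O8 at the transition state of the trifluoromethyl member, 2.08 Å, is shorter than that bond at the transition state of the methyl member, 2.21 Å. C5-O8 at the transition state of the trifluoromethyl member, 1.95 Å, is longer than that bond at the transition state of the methyl member, 1.81 Å. Each member has its own ordering of bonds. At the transition state of the methyl member, C7-O8 is less advanced than C5-O8, and C5-O8 and O8-O6 are about equally far along at the transition state of the methyl member. O8-O6 is further along than H8-O1 at the transition state of the methyl member. C7-O8 at the transition state of the trifluoromethyl member, 2.08 Å, is longer than C5-O8, 1.95 Å. C7-O8 is further along than H8-O1 at the transition state of the trifluoromethyl member, and at the transition state of the trifluoromethyl member, C5-O8 is further along than H8-O1.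

The two alkene carbons also carry charges worth comparing. The charge on C7 at the transition state of the methyl member, -0.15 e, is more negative than that at the transition state of the trifluoromethyl member, -0.10 e, and the charge on C5 at the transition state of the methyl member, 0.01 e, is more positive than that at the transition state of the trifluoromethyl member, -0.02 e. Where the step ends is the remaining thing to compare: the reaction energy in electronic energy between the separate, relaxed molecules of the two sides at ωB97M-V/def2-TZVP//B3LYP-D3(BJ)/def2-SVP in the gas phase for the trifluoromethyl member, -48.5 kcal/mol, is lower than that for the methyl member, -45.1 kcal/mol. One more pair of barriers belongs here: the barrier in electronic energy above the separated molecules at B3LYP-D3(BJ)/def2-SVP in the gas phase for the methyl member, 20.8 kcal/mol, is higher than that for the trifluoromethyl member, 17.2 kcal/mol.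

Does the barrier go along with the C5-O8 distance at the transition state?

In this pair the lower barrier in electronic energy above the separated molecules at ωB97M-V/def2-TZVP//B3LYP-D3(BJ)/def2-SVP in the gas phase goes with the longer C5-O8 distance at the transition state.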